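`[H]/N=[CH:6]/OC[C:3](N)=[O:5]`

Student: If a paper quotes a barrier for this ring closure, how much does that number move when the level of theory changes?

Tutor: Begin with the ring of atoms in which the bonds change. At the saddle point the reacting atoms C6, H6, O5 and C3 form a ring of four atoms. To see what happens in it, read the reactant `[H]/N=[CH:6]/OC[C:3](N)=[O:5]`. C6 is the imine carbon; it carries H6 and an ether oxygen. That oxygen leads through a methylene group to C3, the amide carbon, which is double-bonded to O5. In the product `[H]/N=[C:6]1/OC[C@@:3]1(N)[OH:5]` the hydrogen has changed its place. C6-H6 breaks, O5-H6 forms, and C3-C6 forms. The carbonyl oxygen has become a hydroxyl group, and C3-O5 drops to a single bond. C6 and C3 were already linked through the ether oxygen and the methylene group, so the new carbon-carbon bond closes a ring in the product.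

The saddle point and the minima on both sides of it were optimised at B3LYP-D3(BJ)/def2-SVP. Each of the other levels is a single point on those geometries. Two questions are open. Which way does the barrier move on going to each of the other levels, and by how much? And how high is it then?

One convention is needed before any energy: barriers are counted from the minimum at the reactant end of the path; unless something else is named they are given in electronic energy, in the gas phase, at B3LYP-D3(BJ)/def2-SVP.

Take the shifts one level at a time. The calculation finds that, in electronic energy in the gas phase, the change from B3LYP-D3(BJ)/def2-SVP to M06-2X/def2-TZVP//B3LYP-D3(BJ)/def2-SVP raises the barrier, counted from the minimum at the reactant end of the path, by 1.1 kcal/mol. For the remaining level it finds that, in electronic energy in the gas phase, the change from B3LYP-D3(BJ)/def2-SVP to ωB97M-V/def2-TZVP//B3LYP-D3(BJ)/def2-SVP lowers the barrier, counted from the minimum at the reactant end of the path, by 1.2 kcal/mol.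

Now the barriers themselves, in the same order of levels. At the geometry's own level the calculation gives a barrier of 69.5 kcal/mol in electronic energy above the minimum at the reactant end of the path at B3LYP-D3(BJ)/def2-SVP in the gas phase. Next it gives a barrier of 70.6 kcal/mol in electronic energy above the minimum at the reactant end of the path at M06-2X/def2-TZVP//B3LYP-D3(BJ)/def2-SVP in the gas phase. The third value it gives is a barrier of 68.4 kcal/mol in electronic energy above the minimum at the reactant end of the path at ωB97M-V/def2-TZVP//B3LYP-D3(BJ)/def2-SVP in the gas phase.

The energy of the product relative to the reactant is a separate matter. In the same order of levels, the calculation gives a reaction energy of 26.9 kcal/mol in electronic energy between the minima at the two ends of the path at B3LYP-D3(BJ)/def2-SVP in the gas phase. Then comes a reaction energy of 22.7 kcal/mol in electronic energy between the minima at the two ends of the path at M06-2X/def2-TZVP//B3LYP-D3(BJ)/def2-SVP in the gas phase. The series closes with a reaction energy of 21.4 kcal/mol in electronic energy between the minima at the two ends of the path at ωB97M-V/def2-TZVP//B3LYP-D3(BJ)/def2-SVP in the gas phase.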